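I start at the reactant end of the path. All I have is the drawing, so I read it. I write the reaction down: `O=[N+]([O-])c1ccc([N:5]=[N+:7]=[N-:6])cc1.C[Se][CH:2]=[CH2:9]>>C[Se][C@@H:2]1[N:5](c2ccc([N+](=O)[O-])cc2)[N:7]=[N:6][CH2:9]1`.

The step drawn here, read from left to right, is a 1,3-dipolar cycloaddition of an azide to an alkene.

Now the atoms, one by one. The azide is a chain of three nitrogens on a benzene ring. That ring also carries a nitro group, para to the chain. N5 is the nitrogen bonded to the ring. N7 is the middle nitrogen. N6 is the terminal one. I have that straight.

The alkene has two carbons. C2 carries the selenium, and the selenium carries a methyl group. C9 is the methylene end. That is the second partner done.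

Now the product side. C2 is bonded to N5 there. C9 is bonded to N6 there. So the new bond N5-C2 forms, and the new bond N6-C9 forms. These are the two bonds I have to watch. The ring they close has five atoms: C2, N5, N7, N6 and C9. The aryl group stays on N5, and the selenium stays on C2. N5-N7 drops to a single bond. C2-C9 drops to a single bond. That is all the drawing gives me.

Numbers come next, and I fix their footing. Unless something else is named, an energy here is an electronic energy at B3LYP-D3(BJ)/def2-SVP in the gas phase and a barrier is counted from the complex of the two partners. For the bonds, charges are IAO charges and bond orders are Wiberg bond orders in the IAO basis.

I begin with N5-C2 and N6-C9. 3% into the stretch of the path in which the bonds change, the electronic energy at B3LYP-D3(BJ)/def2-SVP in the gas phase stands at 10.9 kcal/mol above the complex of the two partners; N5-C2 is 2.61 Å long (bond order 0.05), N6-C9 is 2.53 Å long (0.07).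

Where does the transition state lie? The transition state is reached at 39% of the stretch of the path in which the bonds change.

How high does it stand? The calculation finds a barrier that comes to 19.1 kcal/mol above the complex of the two partners, in electronic energy at B3LYP-D3(BJ)/def2-SVP in the gas phase. Beside it stands a barrier that comes to 24.5 kcal/mol above the complex of the two partners, in electronic energy at ωB97M-V/def2-TZVP//B3LYP-D3(BJ)/def2-SVP in the gas phase.

How far have the two forming bonds come at that saddle point? At the transition state the two forming bonds stand, on average, at 34% of their change in bond order; under 40% counts as early and over 60% as late, so it is early; the per cent of the stretch measures something else, the place on the way.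

Which of the two has come further there? N6-C9 is further along than N5-C2 at the transition state.

Do the bonds change together or one after the other? Along the path N6-C9 changes before N5-C2. The path runs in one stage.

I keep going, and I look at N5-C2 and N6-C9 once more. 49% into the stretch of the path in which the bonds change, the electronic energy at B3LYP-D3(BJ)/def2-SVP in the gas phase stands at 18.1 kcal/mol above the complex of the two partners; N5-C2 is 2.21 Å long (bond order 0.34), N6-C9 is 1.90 Å long (0.58).

From the point at 49% of that stretch the energy has 41.4 kcal/mol yet to fall to the minimum at the product end of the path. The calculation gives a reaction energy of -23.3 kcal/mol between the minima at the two ends of the path, in electronic energy at B3LYP-D3(BJ)/def2-SVP in the gas phase.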